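The forecaster thought first of a ring closure across the five-membered ring of `C[c:4]1[cH:8][c:1](O)o[c:3]1O`. As drawn, C1 and C3 are the two ring carbons next to the ring oxygen, each bearing a hydroxyl group; C4 carries the methyl group and C8 a hydrogen. In the product `C[C:4]1=[CH:8][C@@:1]2(O)O[C@@:3]12O` a new bond joins C3 and C1, so a three-membered ring of C1, C3 and the oxygen shares that bond with a four-membered ring of C1, C3, C4 and C8. The bond C3-C4 drops to a single bond and so does C1-C8, while C4-C8 rises to a double bond.

The forecaster reasoned that the cost would lie in giving up the cyclic conjugation of the starting ring and in building two small rings at once. It reasoned that the ring would force the four-electron closure into the thermally disfavoured rotational mode, so that the saddle point should receive no orbital help. The forecaster pictured the two hydroxyl groups as lone-pair donors at the forming bond, which should take something off the barrier. The forecaster judged the starting ring to be a weaker case of cyclic stabilisation than a carbocyclic ring of that kind, and it expected this to pull the barrier down again. The product was expected to lie high above the reactant, so the transition state should come late and should look like the product. The forecaster inferred that the distance between C3 and C1 would already be contracted from its value across the flat ring, while it should still exceed that of an ordinary single bond.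

The geometry comes before the energies. The reacting atoms C1 and C3 form a ring of three atoms with the bridging oxygen at the saddle point, and the calculation gives C3-C1 measuring 1.82 Å at the transition state; the forecast of 1.95 Å for C3-C1 is 0.13 Å longer than the calculated value and counts as a hit. For reference, the optimised bicycle has C3-C1 measuring 1.45 Å at the product end of the path.

The next question is how far the bonding has reorganised at that point, and here the charges are IAO charges and the bond orders are of Wiberg's kind, in the IAO basis, at B3LYP-D3(BJ)/def2-SVP. The calculation gives a bond order of 0.53 for C3-C1 at the transition state, and C3-C1 has made 53% of its change in bond order. Around the four-membered ring it gives a bond order of 0.97 for C3-C4, a bond order of 1.79 for C4-C8 and a bond order of 0.96 for C1-C8. The two carbons of the new bond carry different charges. The calculation puts 0.30 e on C3 at the reactant end of the path and 0.09 e on C3 at the transition state. On the other carbon it puts 0.36 e on C1 at the reactant end of the path and 0.48 e on C1 at the transition state. As for the course of the path, along the path the bonds change in one stage. On the position of the saddle point: the blind forecast that the transition state would be late does not hold: the saddle point is central.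

The energies remain, and for them a convention is needed: what follows is electronic energy at ωB97M-V/def2-TZVP on geometries from B3LYP-D3(BJ)/def2-SVP in the gas phase wherever nothing else is named, with each barrier counted from the minimum at the reactant end of the path. Between the monocycle and the bicycle the calculation gives a reaction energy of 60.1 kcal/mol in electronic energy between the minima at the two ends of the path at ωB97M-V/def2-TZVP//B3LYP-D3(BJ)/def2-SVP in the gas phase. Two further functionals were applied to the same structures. One yields a barrier in electronic energy above the minimum at the reactant end of the path at B3LYP-D3(BJ)/def2-SVP in the gas phase that comes to 89.5 kcal/mol. The other yields a barrier in electronic energy above the minimum at the reactant end of the path at M06-2X/def2-TZVP//B3LYP-D3(BJ)/def2-SVP in the gas phase that comes to 87.6 kcal/mol. For the reference functional the calculation gives a barrier in electronic energy above the minimum at the reactant end of the path at ωB97M-V/def2-TZVP//B3LYP-D3(BJ)/def2-SVP in the gas phase that comes to 87.1 kcal/mol; the blind forecast of 68.0 kcal/mol for the barrier in electronic energy above the minimum at the reactant end of the path at ωB97M-V/def2-TZVP//B3LYP-D3(BJ)/def2-SVP in the gas phase lies 19.1 kcal/mol under the calculated value.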